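Two new bonds have to be made here. In `C[C:4]#[N+:1][O-:8]` the reacting ends are C4, which carries the methyl group, and O8, the terminal oxygen, with N1 between them. In `CC(C)/[CH:7]=[CH:2]/[N+](=O)[O-]` the reacting ends are the two alkene carbons: C2 carries the nitro group and C7 carries the isopropyl group. Whatever the pairing, the triple bond C4-N1 drops to a double bond and C2-C7 drops to a single bond. The atoms C4, N1, O8, C7 and C2 end up in one five-membered ring.

The choice lies in the pairing. On the nitro-bearing carbon at carbon path, C4-C2 forms and O8-C7 forms, which leaves the nitro group on the ring carbon beside C4: `C[C:4]#[N+:1][O-:8].CC(C)/[CH:7]=[CH:2]/[N+](=O)[O-]>>CC(C)[C@H:7]1[O:8][N:1]=[C:4](C)[C@@H:2]1[N+](=O)[O-]`. On the nitro-bearing carbon at oxygen path, C4-C7 forms and O8-C2 forms, which leaves the nitro group on the ring carbon beside O8: `C[C:4]#[N+:1][O-:8].CC(C)/[CH:7]=[CH:2]/[N+](=O)[O-]>>CC(C)[C@@H:7]1[C:4](C)=[N:1][O:8][C@H:2]1[N+](=O)[O-]`. The two products differ only in where the nitro and isopropyl groups stand on the ring.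

A chemist holding these two drawings has some open questions. What do the new bonds look like at each transition state? Are the two new bonds on a path in balance there? Which pairing has the lower barrier, and by how much? And how do the two ring products compare in energy?

Start with the pairing of C4 with C2 and O8 with C7. The reacting atoms form a ring of five atoms, and the optimised structure has lengths of 2.24 Å for C4-C2 and 2.18 Å for O8-C7 at the transition state of the nitro-bearing carbon at carbon path. Lengths say where the atoms stand; bond orders say how much of each bond is there. Here the bond orders are of Wiberg's kind, in the IAO basis, at B3LYP-D3(BJ)/def2-SVP. C4-C2 stands at 28% of its change in bond order at the transition state of the nitro-bearing carbon at carbon path, and O8-C7 stands at 30% of its change in bond order.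

Now the other pairing, where C4 meets C7 and O8 meets C2. Again the reacting atoms form a ring of five atoms, and the optimised structure has lengths of 2.12 Å for C4-C7 and 2.31 Å for O8-C2 at the transition state of the nitro-bearing carbon at oxygen path. As for the bond orders, C4-C7 stands at 35% of its change in bond order, and O8-C2 stands at 21% of its change in bond order.

Both saddle points are in hand, and the heights of the two barriers come next. Energies are given in electronic energy at ωB97M-V/def2-TZVP//B3LYP-D3(BJ)/def2-SVP in the gas phase, unless something else is named, and a barrier is counted from the separated molecules. As computed, from the nitro-bearing carbon at oxygen path to the nitro-bearing carbon at carbon path the barrier in electronic energy above the separated molecules at ωB97M-V/def2-TZVP//B3LYP-D3(BJ)/def2-SVP in the gas phase goes down by 2.8 kcal/mol, from 12.8 kcal/mol to 10.0 kcal/mol. On these barriers, the nitro-bearing carbon at carbon path is favoured over the nitro-bearing carbon at oxygen path, of the paths computed.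

What sets the two transition states apart? One thing to ask about is the balance of the two new bonds. On that question, at the transition state of the nitro-bearing carbon at carbon path, O8-C7 and C4-C2 are about equally far along. And where along the way do the two saddle points sit? In the calculation, the transition state is early in both paths.

The two ring products are the next thing to compare. For these, the reaction energy in electronic energy between the separate, relaxed molecules of the two sides at ωB97M-V/def2-TZVP//B3LYP-D3(BJ)/def2-SVP in the gas phase on the nitro-bearing carbon at oxygen path, -49.9 kcal/mol, is lower than that on the nitro-bearing carbon at carbon path, -48.2 kcal/mol.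

Last comes the level that supplied the geometries, where the barrier in electronic energy above the separated molecules at B3LYP-D3(BJ)/def2-SVP in the gas phase on the nitro-bearing carbon at carbon path, 5.5 kcal/mol, is lower than that on the nitro-bearing carbon at oxygen path, 8.1 kcal/mol.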